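Let us put on the board what the forecaster could see, and what not. It had the two drawn structures, the list of bonds that change, the level and the medium; it had no number from the calculation. The reactant is `[H]/N=[C:7](/N)[C:4](=C)[C:1](C)=[O:8]` and the product is `[H]/N=[C:7](/N)[O:8][C:1](C)=[C:4]=C`. C7 carries an imine nitrogen and an amino nitrogen, and in the reactant it is bonded to C4. C4 also carries a methylene end and C1, and C1 is the carbonyl carbon with its methyl group and O8. In the product C7 is bonded to O8, and C4 stands in the middle of two cumulated double bonds. We read the changes off the drawing: C7-O8 forms, C7-C4 breaks, C1-C4 rises to a double bond, C1-O8 drops to a single bond. The reacting atoms C7, C4, C1 and O8 form a ring of four atoms at the transition state.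

Now the reasoning from the structures alone. The forecaster reasoned that a carbon group shifting across three atoms through so small a ring should be costly, since the migrating carbon could not bond well to both ends at once. It reasoned that the two nitrogens on C7 would feed their lone pairs into C7 as it leaves C4, and that negative charge would gather on the fragment of O8, C1 and C4. That polarisation was expected to ease the cost compared with a plain alkyl shift. The forecaster thought the product would not be strongly favourable in energy, so the climb was expected to stay demanding all the same. For the geometry the forecaster pictured C7 bridging its two partners about evenly, with the breaking bond expected to be the longer one and the new bond to oxygen expected to be somewhat shorter. With the bond order guessed to be roughly midway in its transfer, the forecaster judged that the saddle point would be central.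

We turn to the optimised saddle point, and we begin with the geometry. On the oxygen side the structure has C7-O8 at 1.89 Å at the transition state, and the bond ends as C7-O8 at 1.39 Å at the product end of the path. The blind forecast of 1.95 Å for C7-O8 at the transition state was 0.06 Å too long, which counts as a hit. On the carbon side we start from C7-C4 at 1.51 Å at the reactant end of the path and arrive at C7-C4 at 2.22 Å at the transition state. As for that distance, the forecast of 2.05 Å for C7-C4 was 0.17 Å too short. The motion across the top belongs to a single imaginary frequency of 658i cm-1.

How far have the two bonds come? A word on the bookkeeping: the bond orders are of Wiberg's kind, in the IAO basis and the charges are IAO charges, at B3LYP-D3(BJ)/def2-SVP. By that count we find C7-O8 with a bond order of 0.39 at the transition state and C7-C4 with a bond order of 0.28. In terms of progress, C7-O8 has made 41% of its change in bond order, whereas C7-C4 has made 72% of its change in bond order. For the pair, the two forming and breaking bonds have made 57% of their change in bond order on average. On where the saddle point lies along the path: the blind forecast that the transition state would be central holds: the transition state is central.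

What remains is the height. Our convention for it: the level is ωB97M-V/def2-TZVP//B3LYP-D3(BJ)/def2-SVP in the gas phase and the energies are given in electronic energy, unless something else is named; a barrier is counted from the minimum at the reactant end of the path. The end points are separated by a reaction energy of 28.0 kcal/mol in electronic energy between the minima at the two ends of the path at ωB97M-V/def2-TZVP//B3LYP-D3(BJ)/def2-SVP in the gas phase. The climb itself comes out as a barrier of 81.8 kcal/mol in electronic energy above the minimum at the reactant end of the path at ωB97M-V/def2-TZVP//B3LYP-D3(BJ)/def2-SVP in the gas phase. Set against that number, the blind forecast of 42.0 kcal/mol for the barrier in electronic energy above the minimum at the reactant end of the path at ωB97M-V/def2-TZVP//B3LYP-D3(BJ)/def2-SVP in the gas phase was 39.8 kcal/mol too low.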